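`CCC(=O)[C@H:5]1[CH2:4][C:8](C(F)(F)F)=[N:2]1>>CCC(=O)/[CH:5]=[N:2]/[C:8](C(F)(F)F)=[CH2:4]`

`FC(F)(F)[C:8]1=[N:2][C@@H:5](c2ccccc2Cl)[CH2:4]1>>FC(F)(F)[C:8](/[N:2]=[CH:5]/c1ccccc1Cl)=[CH2:4]`

Read from left to right, both reactions drawn here are of one class: each is a four-electron ring opening of a 1-azetine.

One change separates the two drawings: the group on C5. The propanoyl member has a ketone carbonyl carbon bonded straight to C5, with an ethyl chain on that carbonyl carbon. The 2-chlorophenyl member has a benzene ring bonded to C5 through one ring carbon, with chlorine on the neighbouring ring carbon. Everything else is identical, so one description does for both.

Each reactant is a four-membered ring of C5, C4, C8 and N2. C8 carries a trifluoromethyl group and is double-bonded to N2, C4 is a methylene, and C5 carries one hydrogen besides the varied group and is drawn as a stereocentre.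

Bond changes, both members: C4-C5 breaks, and that opens the ring. C4-C8 rises to a double bond. N2-C5 rises to a double bond. C8-N2 drops to a single bond.

Note the position: the varied group sits directly on C5, an atom that loses its ring bond to C4. The group's own bond to C5 stays intact. The trifluoromethyl group stays on C8 throughout.

Products are open chains, read along C4, C8, N2, C5: a terminal methylene double-bonded to C8, then N2 double-bonded to C5. C5 now bears hydrogen and the varied group, and it is no longer a stereocentre. For the propanoyl member that gives an imine carbon carrying the ketone, and for the 2-chlorophenyl member an imine carbon carrying the chlorinated ring.

One set of geometries, from the gas phase, serves both media; for either member a barrier is the height above the reactant at its lowest located minimum; the barriers are told in electronic energy, all of them at B3LYP-D3(BJ)/def2-SVP; gaps of 1.0 kcal/mol or less are left uncalled.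

For the propanoyl member the barrier in the gas phase is 31.7 kcal/mol, for the 2-chlorophenyl member it is 27.4 kcal/mol, a gap of 4.3 kcal/mol with the 2-chlorophenyl member as the lower.

In a conductor-like polarizable continuum model of acetonitrile, the propanoyl member has a barrier of 31.5 kcal/mol and the 2-chlorophenyl member one of 27.4 kcal/mol; between the two lies a gap of 4.1 kcal/mol, the 2-chlorophenyl member being the lower.

The barriers move by -0.2 kcal/mol for the propanoyl member and by 0.0 kcal/mol for the 2-chlorophenyl member between the gas phase and the conductor-like model of acetonitrile; the gap, the 2-chlorophenyl member's barrier less the propanoyl member's, goes from -4.3 kcal/mol to -4.1 kcal/mol: a move of 0.2 kcal/mol.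

Among 399 counted pairs that 336 reactions of the class form, a barrier's move has a median size of 0.4 kcal/mol, a gap's move one of 0.4 kcal/mol, and eight of ten gaps move by no more than 0.9 kcal/mol; 266 of the pairs have a gap that is called in the gas phase: in the conductor-like model of acetonitrile the order is kept in 248 of these, turned round in none and too close to call in 18; this pair is among those counted.

As for a further pair of this class, the estimate of the gap in the conductor-like model of acetonitrile is the gap in the gas phase, to within 0.9 kcal/mol in eight cases of ten; a single barrier moves no further here than a gap: 0.4 kcal/mol in the median against 0.4 kcal/mol; how true the continuum model is lies outside these numbers.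

Here the gap moves by 0.2 kcal/mol and so lies within the 0.9 kcal/mol that eight of ten keep; and the order stands: the lower barrier is the 2-chlorophenyl member's in the gas phase and in the conductor-like model of acetonitrile.

How often such an estimate holds was counted on some computed cases of the class; for further cases it may hold less often.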